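`[H]/N=[C:8](N)\[CH:2]=[N:3]\[H]`

The bonds to make and to break run among C8, N3 and C2 in `[H]/N=[C:8](N)\[CH:2]=[N:3]\[H]>>[H]/N=[C:8](N)\[NH+:3]=[C-:2]\[H]`. A carbon-nitrogen bond forms and a carbon-carbon bond breaks: this pattern the step shares with the other members of its class, steps that start from one molecule, all from two public data sets, all recomputed alike. In the steps of one class the same bonds change and the same ones share an atom; the members have at most 10 non-hydrogen atoms. The reactant is a small open chain of five non-hydrogen atoms, two carbons and three nitrogens, with no formal charge on any atom as drawn. C8 is an amidine carbon: it carries an amino group, a double bond to an imine nitrogen bearing one hydrogen, and a single bond to C2. C2 carries one hydrogen and a double bond to N3, and N3 carries one hydrogen. That end of the molecule is a second imine, joined to the amidine carbon through its own carbon atom. C8-C2 breaks and C8-N3 forms in the same step, which hands the amidine carbon from the carbon of that imine to its nitrogen. In the product, N3 stands between C8 and C2 and bears a formal positive charge, and C2, now bonded to N3 and its hydrogen alone, bears a formal negative charge. The geometries come from B3LYP-D3(BJ)/def2-SVP; the barriers, electronic energies in the gas phase, count from the minimum at the reactant end of the path. At M06-2X/def2-TZVP this step's barrier is 82.2 kcal/mol, at ωB97M-V/def2-TZVP 82.9 kcal/mol: a move by +0.7 kcal/mol. For that change the class's median is -0.6 kcal/mol over 297 steps computed alike; eight of ten lie between -1.4 kcal/mol and +2.3 kcal/mol; this step lies inside that span. The class's median move, -0.6 kcal/mol, is smaller than the allowance, so it is the allowance that counts; for a next step of this class computed alike, add the class's median to its barrier at M06-2X/def2-TZVP and allow 2.9 kcal/mol either way for the barrier at ωB97M-V/def2-TZVP: eight of ten or more of the counted steps lay inside. Taken as it is, this step's barrier at M06-2X/def2-TZVP misses the one at ωB97M-V/def2-TZVP by 0.7 kcal/mol; the class's median added gives a sum of 81.6 kcal/mol, 1.3 kcal/mol away: within the allowance; on this step the median added makes the miss larger, not smaller. This step is one of the 297 steps counted.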